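Look at the drawing before you look at any number. Here is the chloro member: `Cl[c:6]1o[cH:7][cH:1][cH:3]1.CO/[CH:4]=[CH:8]/C#N>>CO[C@H:4]1[C@:6]2(Cl)O[C@@H:7]([CH:1]=[CH:3]2)[C@@H:8]1C#N`. The furan `Cl[c:6]1[cH:3][cH:1][cH:7]o1` carries a chlorine on C6, one of the two ring carbons bonded to the ring oxygen, and the other such carbon, C7, carries a hydrogen. The alkene `CO/[CH:4]=[CH:8]/C#N` has a methoxy group on C4 and a cyano group on C8.

What has to happen? Two bonds form, C6-C4 and C7-C8, and in every member the reacting atoms form a ring of six atoms at the transition state. Follow the double bonds in the drawing too: C4-C8 drops to a single bond, C6-C3 drops to a single bond, C1-C7 drops to a single bond, and C3-C1 rises to a double bond. The product `CO[C@@H:4]1[C@@H:8](C#N)[C@@H:7]2[CH:1]=[CH:3][C@@:6]1(Cl)O2` shows the result, with C6 bonded to the ring oxygen, to C3, to C4 and to the chlorine.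

What changes from member to member? Only the group on C6, and that group sits directly on a reacting atom. The other three furans are `CS[c:6]1[cH:3][cH:1][cH:7]o1` for the methylthio member, `Br[c:6]1[cH:3][cH:1][cH:7]o1` for the bromo member and `CO[c:6]1[cH:3][cH:1][cH:7]o1` for the methoxy member. Sort them by the atom bonded to C6. The chloro and bromo members put a halogen there, the methylthio member puts a sulfur there, and the methoxy member puts an oxygen there. In the methoxy member, a methoxy group stands at each end of the new bond C6-C4.

What order of barriers would you guess from these drawings alone? Here is what a forecaster working from the structures would say. The forecaster reasoned that the barrier would depend mainly on how well the furan could carry positive charge at C6. The forecaster thought that the methoxy group would be the strongest donor into the diene and that it would steady that charge directly. The forecaster expected that the methoxy member would have the lowest barrier. The forecaster argued that the methylthio member would come second because the lone pair of sulfur would overlap less well with the carbon framework. The forecaster judged that both halogens would be slower because they would withdraw by induction and donate only weakly. The forecaster reasoned that bromine would withdraw less than chlorine and that the bromo member would sit below the chloro member.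

Now to the calculation. The setting, unless another is named: electronic energy, ωB97M-V/def2-TZVP//B3LYP-D3(BJ)/def2-SVP, the gas phase, with a barrier measured from the separated molecules.

How high are the barriers? The blind forecast that the barriers would rise in the order the methoxy member, the methylthio member, the bromo member and the chloro member stays open: the calculation does not settle it: in rising order of the barrier in electronic energy above the separated molecules at ωB97M-V/def2-TZVP//B3LYP-D3(BJ)/def2-SVP in the gas phase: the bromo member, 24.7 kcal/mol, and the chloro member, 24.7 kcal/mol, and the methoxy member, 24.9 kcal/mol, and the methylthio member, 25.2 kcal/mol, about the same. The four members span a range of 0.5 kcal/mol between the lowest and the highest value of the barrier in electronic energy above the separated molecules at ωB97M-V/def2-TZVP//B3LYP-D3(BJ)/def2-SVP in the gas phase in the series.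

Which other quantity changes from member to member? Start with the reaction energy. In rising order of the reaction energy in electronic energy between the separate, relaxed molecules of the two sides at ωB97M-V/def2-TZVP//B3LYP-D3(BJ)/def2-SVP in the gas phase: the methoxy member, -11.3 kcal/mol; the chloro member, -9.9 kcal/mol, and the bromo member, -9.7 kcal/mol, about the same; the methylthio member, -8.1 kcal/mol.

Now take the geometry of the saddle point, beginning with the new bond at C7, the carbon that carries a hydrogen in every member. In rising order of the length of C7-C8 at the transition state: the methylthio member, 2.07 Å; the bromo member, 2.12 Å, and the methoxy member, 2.13 Å, and the chloro member, 2.14 Å, about the same. What about C6-C4, the new bond at the carbon with the varied group? Set it beside C7-C8, one member at a time. C7-C8 at the transition state of the chloro member, 2.14 Å, is longer than C6-C4, 2.09 Å, and C7-C8 at the transition state of the methoxy member, 2.13 Å, is longer than C6-C4, 2.09 Å. C6-C4 at the transition state of the bromo member, 2.10 Å, and C7-C8, 2.12 Å, are about the same. With sulfur on C6, C7-C8 at the transition state of the methylthio member, 2.07 Å, is shorter than C6-C4, 2.12 Å.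

Lengths are one view of these two bonds, and here is a second. The bond orders are of Wiberg's kind, in the IAO basis, at B3LYP-D3(BJ)/def2-SVP. How far has each new bond come on that measure? Begin with chlorine on C6. C6-C4 stands at 49% of its change in bond order at the transition state of the chloro member, and C7-C8 stands at 45% of its change in bond order. Turn to the methoxy group on C6. C6-C4 stands at 48% of its change in bond order at the transition state of the methoxy member, and C7-C8 stands at 45% of its change in bond order. What of bromine? C6-C4 stands at 48% of its change in bond order at the transition state of the bromo member, and C7-C8 stands at 46% of its change in bond order. At the transition state of the bromo member, C6-C4 and C7-C8 are about equally far along. Sulfur comes next. C6-C4 stands at 49% of its change in bond order at the transition state of the methylthio member, and C7-C8 stands at 49% of its change in bond order. For this pair of bonds, at the transition state of the methylthio member, C7-C8 and C6-C4 are about equally far along. And where on the path does the saddle point stand? The transition state is central in all four members.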